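In `[N-:7]=[N+:5]=[O:8].C=CCOC(=O)[CH:4]=[CH2:9]>>C=CCOC(=O)[C@H:4]1[N:7]=[N:5][O:8][CH2:9]1`, the groups on and next to the reacting atoms can be read off the drawing. The step drawn here, read from left to right, is a 1,3-dipolar cycloaddition of nitrous oxide to an alkene. On the alkene, C4 carries one hydrogen and the allyl ester group, attached through its carbonyl carbon, and C9 is a methylene end with no substituent. Nitrous oxide is a chain of three atoms: N7 is the terminal nitrogen with the formal negative charge, N5 is the central nitrogen with the formal positive charge, and O8 is the oxygen end. N5 is drawn with a double bond to each neighbour. The oxygen end bonds to the methylene carbon, so O8-C9 forms. The terminal nitrogen bonds to the ester-bearing carbon, so N7-C4 forms. The C9-C4 double bond drops to a single bond, and O8-N5 drops to a single bond. The product is a five-membered ring, running C4, N7, N5, O8, C9, with no formal charges, and C4 is now a ring carbon bearing the ester group. Counted from the separated molecules: electronic energies, gas phase, geometries from B3LYP-D3(BJ)/def2-SVP throughout. This step's barrier reads 22.2 kcal/mol at B3LYP-D3(BJ)/def2-SVP and 25.6 kcal/mol at B3LYP-D3(BJ)/def2-TZVP, a move by +3.4 kcal/mol. Over 79 steps of the class, computed alike, that change has a median of +3.5 kcal/mol; its middle eight tenths run from +3.0 kcal/mol to +4.1 kcal/mol: this step lies inside that span. The barrier at B3LYP-D3(BJ)/def2-TZVP of a next step computed alike is estimated by its barrier at B3LYP-D3(BJ)/def2-SVP with the class's median added, give or take 0.6 kcal/mol: of the steps counted, eight of ten or more bear that out. This step's own barriers, 22.2 kcal/mol at B3LYP-D3(BJ)/def2-SVP and 25.6 kcal/mol at B3LYP-D3(BJ)/def2-TZVP, differ by 3.4 kcal/mol; with the median added the sum reads 25.7 kcal/mol and misses by 0.1 kcal/mol: within the allowance. This step is one of the 79 steps counted.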